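`C[C:3]([CH:5]=[CH2:6])=[CH2:1].CNC(=O)[CH:9]=[CH2:8]`

When the group on C3 of the diene is varied across five members of one cycloaddition, which computed quantity changes along with the barrier?

All five members join a diene to the same second reactant, `C=CC(=O)NC`, and the methyl member with its labels is `C[C:3]([CH:5]=[CH2:6])=[CH2:1].CNC(=O)[CH:9]=[CH2:8]>>CNC(=O)[C@@H:9]1[CH2:1][C:3](C)=[CH:5][CH2:6][CH2:8]1`. The labels of the reacting atoms are shared by all five. Two bonds form, C6-C8 and C1-C9, and the reacting atoms form a ring of six atoms at the transition state. C5-C3 rises to a double bond, while C6-C5, C3-C1 and C8-C9 each drop to a single bond. The product holds every atom of both starting molecules, and its new six-membered ring keeps one double bond, between C3 and C5.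

What differs is one substituent. The dienes are `[CH2:6]=[CH:5][C:3](=[CH2:1])C` for methyl, `[CH2:6]=[CH:5][C:3](=[CH2:1])C(F)(F)F` for trifluoromethyl, `[CH2:6]=[CH:5][C:3](=[CH2:1])F` for fluoro, `[CH2:6]=[CH:5][C:3](=[CH2:1])Cl` for chloro and `[CH2:6]=[CH:5][C:3](=[CH2:1])Br` for bromo. The group sits on C3, an inner carbon of the diene, joined to C1 and C5. C3 is one of the reacting atoms, yet it takes up no new bond itself. Its neighbour C1 does, bonding to C9, the carbon that carries the amide group. C6, the other end of the diene, bonds to C8, the methylene end of the second reactant. In the ring of the product, C1 stands between C3 and C9, and the varied group stays on the new double bond. As drawn, the members fall into two sets. In the methyl and trifluoromethyl members a carbon atom is bonded to C3; in the fluoro, chloro and bromo members a halogen atom is, and along that set the atom changes from fluorine through chlorine to bromine.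

How high is the climb for each group? For the energies, the level is ωB97M-V/def2-TZVP//B3LYP-D3(BJ)/def2-SVP in the gas phase and the energies are given in electronic energy, unless something else is named; a barrier is counted from the separated molecules. The members are compared by their endo transition states, and the exo ones are left out. In rising order of the barrier in electronic energy above the separated molecules at ωB97M-V/def2-TZVP//B3LYP-D3(BJ)/def2-SVP in the gas phase: the trifluoromethyl member, 15.2 kcal/mol; the bromo member, 17.6 kcal/mol, and the chloro member, 18.0 kcal/mol, and the methyl member, 18.0 kcal/mol, about the same; the fluoro member, 19.3 kcal/mol. The series covers a range of 4.1 kcal/mol between the lowest and the highest value of the barrier in electronic energy above the separated molecules at ωB97M-V/def2-TZVP//B3LYP-D3(BJ)/def2-SVP in the gas phase in the series.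

What stands beside these barriers? The charges are IAO charges and the bond orders are of Wiberg's kind, in the IAO basis, at B3LYP-D3(BJ)/def2-SVP. Three quantities are taken in turn: the progress of the new bonds, the reaction energy and the charge on C1.

How far have the two new bonds come at the transition state? The transition state is early in all five members. In the two members with carbon on C3, the two forming bonds have made 36% of their change in bond order on average at the transition state of the methyl member, and the two forming bonds have made 33% of their change in bond order on average at the transition state of the trifluoromethyl member. For the halogens, the two forming bonds have made 36% of their change in bond order on average at the transition state of the fluoro member; the two forming bonds have made 35% of their change in bond order on average at the transition state of the chloro member; and the two forming bonds have made 35% of their change in bond order on average at the transition state of the bromo member.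

Now the reaction energies, with the two sets of groups in turn. The calculation gives a reaction energy of -47.1 kcal/mol in electronic energy between the separate, relaxed molecules of the two sides at ωB97M-V/def2-TZVP//B3LYP-D3(BJ)/def2-SVP in the gas phase for the methyl member. Beside it stands a reaction energy of -50.7 kcal/mol in electronic energy between the separate, relaxed molecules of the two sides at ωB97M-V/def2-TZVP//B3LYP-D3(BJ)/def2-SVP in the gas phase for the trifluoromethyl member. Among the halogens, the computation returns a reaction energy of -47.3 kcal/mol in electronic energy between the separate, relaxed molecules of the two sides at ωB97M-V/def2-TZVP//B3LYP-D3(BJ)/def2-SVP in the gas phase for the fluoro member. Computed next is a reaction energy of -48.3 kcal/mol in electronic energy between the separate, relaxed molecules of the two sides at ωB97M-V/def2-TZVP//B3LYP-D3(BJ)/def2-SVP in the gas phase for the chloro member. The same method yields a reaction energy of -48.5 kcal/mol in electronic energy between the separate, relaxed molecules of the two sides at ωB97M-V/def2-TZVP//B3LYP-D3(BJ)/def2-SVP in the gas phase for the bromo member. Does the reaction energy go along with the barrier here?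

Among the five members, in every pair that differs in both, the lower barrier in electronic energy above the separated molecules at ωB97M-V/def2-TZVP//B3LYP-D3(BJ)/def2-SVP in the gas phase goes with the lower reaction energy between the separate, relaxed molecules of the two sides; in two further pairs the barrier differs though the reaction energy does not.

Next comes the charge on C1 at the transition state. This is the carbon bonded to C3 in the diene, the one that bonds to C9. With carbon on C3, the optimised structures carry -0.27 e on C1 at the transition state of the methyl member and -0.25 e on C1 at the transition state of the trifluoromethyl member. With a halogen on C3, the saddle points hold -0.32 e on C1 at the transition state of the fluoro member, -0.28 e on C1 at the transition state of the chloro member and -0.27 e on C1 at the transition state of the bromo member. Does the charge on C1 go along with the barrier here?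

Among the five members, in every pair that differs in both, the lower barrier in electronic energy above the separated molecules at ωB97M-V/def2-TZVP//B3LYP-D3(BJ)/def2-SVP in the gas phase goes with the less negative charge on C1 at the transition state; in two further pairs the barrier differs though that charge does not.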